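`CC(C)C[C:2](/[CH:5]=[CH:9]\[CH:7]=[CH:3]/[CH:8]=[CH2:4])=[CH2:11]`

How high is the barrier of this step, and what number does each way of counting give? C11 and C4 are the two methylene ends of the chain. C11 is bonded to C2, and C2 carries the isobutyl group. C4 is bonded to C8, which bears one hydrogen and no other group. The step as drawn is `CC(C)C[C:2](/[CH:5]=[CH:9]\[CH:7]=[CH:3]/[CH:8]=[CH2:4])=[CH2:11]>>CC(C)C/[C:2]1=[CH:5]/[CH:9]=[CH:7]\[CH:3]=[CH:8]/[CH2:4][CH2:11]1`. The new bond is C4-C11. C2-C11, C4-C8, C3-C7 and C9-C5 each drop to a single bond. C5-C2, C7-C9 and C8-C3 each rise to a double bond. The product `CC(C)C/C1=C/C=C\C=C/CC1` contains an eight-membered ring.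

The step drawn here, read from left to right, is an 8 pi electrocyclic ring closure of an octatetraene. The barrier is counted from the lowest conformer of the tetraene; the reactant end of the computed path is a coiled form of the chain that lies above that conformer, so a height counted from that end is smaller and is not the barrier of the reaction.

Three questions are open. How high is the saddle point in bare electronic energy? What becomes of that height as each further term enters? What does the height become when the count starts at another point?

What follows is electronic energy at ωB97M-V/def2-TZVP on geometries from B3LYP-D3(BJ)/def2-SVP in the gas phase, with each barrier counted from the reactant at its lowest located minimum, wherever nothing else is named. Starting from the bare electronic energy, the saddle point carries a 13.9 kcal/mol barrier in electronic energy above the reactant at its lowest located minimum at ωB97M-V/def2-TZVP//B3LYP-D3(BJ)/def2-SVP in the gas phase.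

Zero-point energy is the vibrational energy that a molecule retains even in its ground vibrational state. With this term included, the calculation arrives at a 14.4 kcal/mol barrier in electronic energy with zero-point energy above the reactant at its lowest located minimum at ωB97M-V/def2-TZVP//B3LYP-D3(BJ)/def2-SVP in the gas phase. The enthalpy count yields a 13.5 kcal/mol barrier in enthalpy above the reactant at its lowest located minimum at ωB97M-V/def2-TZVP//B3LYP-D3(BJ)/def2-SVP in the gas phase. Free energy comes next, with a 16.3 kcal/mol barrier in free energy (harmonic, 1 atm) above the reactant at its lowest located minimum at ωB97M-V/def2-TZVP//B3LYP-D3(BJ)/def2-SVP in the gas phase. A different handling of the low modes yields a 15.6 kcal/mol barrier in free energy (low modes after Grimme, 1 atm) above the reactant at its lowest located minimum at ωB97M-V/def2-TZVP//B3LYP-D3(BJ)/def2-SVP in the gas phase. The standard state is the remaining choice, and it gives a 16.3 kcal/mol barrier in free energy (harmonic, 1 M) above the reactant at its lowest located minimum at ωB97M-V/def2-TZVP//B3LYP-D3(BJ)/def2-SVP in the gas phase. With both choices made, the count stands at a 15.6 kcal/mol barrier in free energy (low modes after Grimme, 1 M) above the reactant at its lowest located minimum at ωB97M-V/def2-TZVP//B3LYP-D3(BJ)/def2-SVP in the gas phase.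

Where does the count start? The minimum at the reactant end of the path is a starting point of its own, and counted from there the saddle point carries a 4.2 kcal/mol barrier in electronic energy above the minimum at the reactant end of the path at ωB97M-V/def2-TZVP//B3LYP-D3(BJ)/def2-SVP in the gas phase.

Where does the step lead? The step has a reaction energy of -24.4 kcal/mol in electronic energy between the minima at the two ends of the path at B3LYP-D3(BJ)/def2-SVP in the gas phase. The step shows a reaction energy of -27.3 kcal/mol in electronic energy between the minima at the two ends of the path at ωB97M-V/def2-TZVP//B3LYP-D3(BJ)/def2-SVP in the gas phase.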